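In `Brc1ccc([C:3]#[N+:9][S-:7])cc1.CC(C)(C)[C:4]#[CH:8]>>CC(C)(C)[c:4]1[s:7][n:9][c:3](-c2ccc(Br)cc2)[cH:8]1`, the left-hand molecule has a bromophenyl ring on C3. C3 is triply bonded to N9, which carries the formal positive charge, and S7 stands next to N9 with the formal negative charge. In the right-hand molecule a tert-butyl group stands on C4, and C8, at the other end of the triple bond, holds one hydrogen. C3-C8 forms and S7-C4 forms, so a ring closes. The product holds a five-membered ring of sulfur, nitrogen and three carbons.

The step drawn here, read from left to right, is a 1,3-dipolar cycloaddition of a nitrile sulfide to an alkyne.

How high is the saddle point on the way there? And how many different numbers can that one height carry, once the kind of energy and the starting point of the count are chosen differently?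

To begin with a single convention: the level is ωB97M-V/def2-TZVP//B3LYP-D3(BJ)/def2-SVP in the gas phase and the energies are given in electronic energy, unless something else is named; a barrier is counted from the separated molecules. Counted in that way, the step has a barrier of 11.1 kcal/mol in electronic energy above the separated molecules at ωB97M-V/def2-TZVP//B3LYP-D3(BJ)/def2-SVP in the gas phase.

Does zero-point energy move that number? With it the step has a barrier of 11.5 kcal/mol in electronic energy with zero-point energy above the separated molecules at ωB97M-V/def2-TZVP//B3LYP-D3(BJ)/def2-SVP in the gas phase.

And enthalpy? Here the calculation arrives at a barrier of 11.4 kcal/mol in enthalpy above the separated molecules at ωB97M-V/def2-TZVP//B3LYP-D3(BJ)/def2-SVP in the gas phase.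

What does free energy make of the same saddle point? The step now has a barrier of 22.8 kcal/mol in free energy (harmonic, 1 atm) above the separated molecules at ωB97M-V/def2-TZVP//B3LYP-D3(BJ)/def2-SVP in the gas phase.

How are the soft vibrations handled? The treatment of low modes after Grimme gives each vibration an entropy between that of a harmonic oscillator and that of a free rotor, the closer to the rotor the softer the vibration, while zero-point energy and enthalpy stay harmonic. With this treatment the step has a barrier of 24.0 kcal/mol in free energy (low modes after Grimme, 1 atm) above the separated molecules at ωB97M-V/def2-TZVP//B3LYP-D3(BJ)/def2-SVP in the gas phase.

What does the standard state change? Another choice of it brings a barrier of 20.9 kcal/mol in free energy (harmonic, 1 M) above the separated molecules at ωB97M-V/def2-TZVP//B3LYP-D3(BJ)/def2-SVP in the gas phase, and with the low modes after Grimme a barrier of 22.1 kcal/mol in free energy (low modes after Grimme, 1 M) above the separated molecules at ωB97M-V/def2-TZVP//B3LYP-D3(BJ)/def2-SVP in the gas phase.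

From where is the barrier counted? The two molecules also form a complex at the reactant end of the path. From that minimum the step has a barrier of 17.1 kcal/mol in electronic energy above the complex of the two partners at ωB97M-V/def2-TZVP//B3LYP-D3(BJ)/def2-SVP in the gas phase. The same saddle point also carries a barrier of 19.0 kcal/mol in free energy (harmonic, 1 atm) above the complex of the two partners at ωB97M-V/def2-TZVP//B3LYP-D3(BJ)/def2-SVP in the gas phase.

How far apart do the two zeros lie at the geometry level? Counted from the complex of the two partners the barrier in electronic energy at B3LYP-D3(BJ)/def2-SVP in the gas phase is 7.7 kcal/mol higher than counted from the separated molecules. The depth of the complex is no sharp number here: in a double-zeta basis close partners borrow each other's basis functions, and that lowers both the complex and the transition state by a few kcal/mol against the separated molecules.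

Where does the step lead? The path shows a reaction energy in electronic energy between the minima at the two ends of the path at B3LYP-D3(BJ)/def2-SVP in the gas phase that comes to -73.9 kcal/mol. The step shows a reaction energy in electronic energy between the minima at the two ends of the path at ωB97M-V/def2-TZVP//B3LYP-D3(BJ)/def2-SVP in the gas phase that comes to -81.3 kcal/mol.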